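On seeing `C=CC[N:1]=[N+:5]=[N-:9].c1cc(C[C:2]#[CH:7])co1>>C=CC[n:1]1[n:5][n:9][c:2](Cc2ccoc2)[cH:7]1`, the forecaster thought that neither molecule carried an activating group. As drawn, from left to right, this step is a 1,3-dipolar cycloaddition of an azide to an alkyne. Partner A is `C=CC[N:1]=[N+:5]=[N-:9]`, which bears N1, N5 and N9, and partner B is `[CH:7]#[C:2]Cc1ccoc1`, which bears C2 and C7. The allyl group sits on N1, the furylmethyl group sits on C2, and C7 carries the terminal hydrogen. The new bonds are N1-C7 and N9-C2. The product contains a five-membered ring of three nitrogens and two carbons.

What should the climb to the transition state cost? The forecaster reasoned that both substituents were attached through saturated carbons and would act as weak alkyl donors. It argued that distortion of the two reactants should set the barrier. The azide was expected to bend from linear, and the alkyne was expected to bend its substituents back. The cost of bringing two molecules together should add to the electronic barrier, the forecaster reasoned.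

What should the new bonds look like at the top? The forecaster expected N1-C7 to be the shorter of the two, at the terminal carbon. N9-C2 should trail it, at the carbon bearing the alkyl substituent. The forecaster concluded that a strongly exergonic step should have its transition state on the early side.

Each of those claims needs its own number, and the height of the climb comes first. The setting, unless another is named: free energy (harmonic, 1 atm), PBE0-D3(BJ)/def2-TZVP//B3LYP-D3(BJ)/def2-SVP, the gas phase, with a barrier measured from the separated molecules. Electronic energy opens the account, with a 13.3 kcal/mol barrier at B3LYP-D3(BJ)/def2-SVP in the gas phase, in electronic energy, above the separated molecules. How firm is a free-energy figure on these structures? Keeping the structures of the saddle point and of the minima on both sides as B3LYP-D3(BJ)/def2-SVP gave them, the barrier in free energy (harmonic, 1 atm) above the separated molecules in the gas phase is 26.3 kcal/mol at B3LYP-D3(BJ)/def2-SVP, 25.5 kcal/mol at B3LYP-D3(BJ)/6-31G(d), 30.5 kcal/mol at B3LYP-D3(BJ)/def2-TZVP, 30.2 kcal/mol at ωB97X-D/def2-SVP and 29.6 kcal/mol at PBE0-D3(BJ)/def2-TZVP. The blind forecast of 27.0 kcal/mol for the barrier in free energy (harmonic, 1 atm) above the separated molecules at PBE0-D3(BJ)/def2-TZVP//B3LYP-D3(BJ)/def2-SVP in the gas phase was 2.6 kcal/mol too low.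

Does the medium alter the picture? Going from the gas phase to a conductor-like polarizable continuum model of acetonitrile at B3LYP-D3(BJ)/def2-SVP, in electronic energy, raises the barrier, counted from the separated molecules, by 2.0 kcal/mol. Going from the gas phase to the SMD (solvation model based on density) continuum model of acetonitrile at B3LYP-D3(BJ)/def2-SVP, in electronic energy, moves the barrier, counted from the separated molecules, by 0.6 kcal/mol: the two values count as about the same.

Where does the step end in energy? The whole step comes to a reaction energy of -61.6 kcal/mol at PBE0-D3(BJ)/def2-TZVP//B3LYP-D3(BJ)/def2-SVP in the gas phase, in free energy (harmonic, 1 atm), between the separate, relaxed molecules of the two sides.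

What does it cost to bring each molecule into shape for the encounter? The electronic distortion energy of partner A at B3LYP-D3(BJ)/def2-SVP in the gas phase, 18.4 kcal/mol, is larger than that of partner B, 7.6 kcal/mol. And what do the reshaped molecules offer each other in return? Between them the calculation has an electronic interaction energy of -12.6 kcal/mol between the two distorted partners at the transition state at B3LYP-D3(BJ)/def2-SVP in the gas phase.

Now the saddle point itself, one distance at a time. The optimised structure has N1-C7 at 2.19 Å at the transition state. The forecast of 2.16 Å for N1-C7 was 0.03 Å too short, which counts as a hit. The partner bond stands as N9-C2 at 2.20 Å. The forecast of 2.26 Å for N9-C2 was 0.06 Å too long, which counts as a hit. For scale, the finished ring has N1-C7 at 1.36 Å at the product end of the path and N9-C2 at 1.37 Å.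

A distance says nothing directly about bonding, so a second measure is needed. By bond order is meant the Wiberg bond order in the IAO basis, by charge the IAO charge, at B3LYP-D3(BJ)/def2-SVP. The saddle point carries N1-C7 with a bond order of 0.28 at the transition state and N9-C2 with a bond order of 0.29. Inside the two partners, the calculation has N5-N9 with a bond order of 2.12 and C7-C2 with a bond order of 2.54.

How far along the road does all this place the saddle point? The two forming bonds have made 22% of their change in bond order on average, with a synchronicity of 0.99 at the transition state. The blind forecast that the transition state would be early holds: the saddle point is early. For steps of this kind the more reliable ωB97M-V/def2-TZVP puts the reaction energy about 3 kcal/mol higher than PBE0-D3(BJ)/def2-TZVP does, which would make it about -59 kcal/mol in free energy for this step.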